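`Fc1cccc([C:6]2=[CH:4][CH2:7][CH:3]=[CH:8][CH2:9]2)c1`

Reading the ring as drawn: a meta-fluorophenyl group sits on C6, and C6 is bonded to C9, one of the two reacting carbons. C7, the other one, has C4 and C3 as neighbours, each carrying one hydrogen. The step as drawn: `Fc1cccc([C:6]2=[CH:4][CH2:7][CH:3]=[CH:8][CH2:9]2)c1>>Fc1cccc(-[c:6]2[cH:4][cH:7][cH:3][cH:8][cH:9]2)c1.[H][H]`. As drawn, from left to right, this step is a loss of dihydrogen from a cyclohexa-1,4-diene to an arene. On the left stands a single molecule, a six-membered carbon ring with two double bonds and the aryl group as its one substituent. On the right stand two molecules: the biaryl, meta-fluorobiphenyl, and dihydrogen. C7 and C9 are the two methylene carbons of the ring, and they lie opposite each other across it. H7 is one of the two hydrogens on C7, H9 one of the two on C9. The bond H7-C7 breaks, C9-H9 breaks, and H7-H9 forms. Each of C7 and C9 ends with one hydrogen. In the reactant, C4-C6 and C8-C3 are the drawn double bonds, while C7-C4, C7-C3, C6-C9 and C9-C8 are drawn single. In the product these six are arene ring bonds. Electronic energies in the gas phase are used throughout; each reaction energy is taken between the separate, relaxed molecules of the two sides; one set of geometries, optimised at B3LYP-D3(BJ)/def2-SVP, serves both levels. For this step the calculation gives a reaction energy of -1.6 kcal/mol at B3LYP-D3(BJ)/def2-SVP and of -3.8 kcal/mol at B3LYP-D3(BJ)/def2-TZVP: the reaction energy shifts by -2.2 kcal/mol. For this class (117 counted steps), the same change of level shifts the reaction energy by -1.9 kcal/mol in the median, by -2.1 kcal/mol to -1.6 kcal/mol in eight of ten; this step, one of those counted, lies under that span. On a further step of the class, the reaction energy at B3LYP-D3(BJ)/def2-TZVP is estimated as the one at B3LYP-D3(BJ)/def2-SVP less 1.9 kcal/mol, allowing 0.3 kcal/mol, as far as that span reaches from the median; such a margin covers the move from one level to the other and says nothing of the error left at the second. On this step: -1.6 kcal/mol less 1.9 kcal/mol gives -3.5 kcal/mol, against -3.8 kcal/mol at B3LYP-D3(BJ)/def2-TZVP, 0.3 kcal/mol away, inside the margin; since the margin is the span's longer side, a step beyond the end nearer the median can still lie inside it.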